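`C[C:2]1=[C:7](c2ccccc2F)[CH2:4][C:8](=[O:3])[CH2:6]1`

C4-C8 and C6-C8 are the two bonds at stake in `C[C:2]1=[C:7](c2ccccc2F)[CH2:4][C:8](=[O:3])[CH2:6]1>>C[C:2]([C:7](c1ccccc1F)=[CH2:4])=[CH2:6].[C-:8]#[O+:3]`. As drawn, from left to right, this step is a cheletropic loss of carbon monoxide from a cyclic ketone to a diene. The reactant is a ketone built on a five-membered ring of carbon atoms, C2, C7, C4, C8 and C6. C8 is the carbonyl carbon, doubly bonded to O3 and singly bonded to the methylene carbons C4 and C6. The ring's one carbon-carbon double bond is C7-C2, with C7 bonded to C4 and C2 bonded to C6. C2 carries a methyl group. C7 carries a phenyl ring with a fluorine on the ring carbon next to the point of attachment. The product side holds two separate molecules. One is the open-chain diene `[CH2:6]=[C:2](C)[C:7](=[CH2:4])c1ccccc1F`, whose methylene ends are C4 and C6. The other is carbon monoxide, `[C-:8]#[O+:3]`, made up of C8 and O3, triply bonded and drawn with a formal negative charge on C8 and a formal positive charge on O3. C4-C8 breaks and C6-C8 breaks. C4-C7 rises to a double bond, and C2-C6 rises to a double bond. C7-C2 drops to a single bond, and it now links the two double bonds of the diene. By reaction energy is meant the difference between the separate, relaxed molecules of the two sides; all energies are electronic energies in the gas phase; the two levels differ in how the energy is computed, not in the structures: the geometries are those of B3LYP-D3(BJ)/def2-SVP. This step's reaction energy reads 30.5 kcal/mol at B3LYP/def2-SVP and 33.3 kcal/mol at B3LYP-D3(BJ)/def2-SVP: the reaction energy shifts by +2.8 kcal/mol. In this class, with 454 steps counted, the shift has a median of +3.7 kcal/mol, eight of ten from +2.7 kcal/mol to +4.2 kcal/mol; among those counted, this step lies inside that span. For a further step in this class, add 3.7 kcal/mol to its reaction energy at B3LYP/def2-SVP to estimate the one at B3LYP-D3(BJ)/def2-SVP, allowing 1.0 kcal/mol, that span's farthest reach from its median; the margin tells how well the one level can stand in for the other in this class, not how accurate either is. On this step: 30.5 kcal/mol plus 3.7 kcal/mol gives 34.2 kcal/mol; the value computed at B3LYP-D3(BJ)/def2-SVP is 33.3 kcal/mol; the two values lie 0.9 kcal/mol apart, inside the margin. This step's reaction energy is better taken from ωB97M-V/def2-TZVP, which on the same geometries gives +27.3 kcal/mol.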